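Bonds to make and break, by atom label, come straight from `C[O:6][C@H:4](C)[C:3](C)(O)[OH:8]>>C[O:6][C@:3](C)(O)[C@H:4](C)[OH:8]`. Two carbon-oxygen bonds form and two carbon-oxygen bonds break: this step and the other members of its class, steps that start from one molecule, taken from two public data sets and computed anew, share this pattern of bonds. In the steps of one class the same bonds change and the same ones share an atom; the members have at most 9 non-hydrogen atoms.

C3-O6 and C4-O8 have to be made; C3-O8 and C4-O6 have to be broken. The molecule on the left is a four-carbon chain whose two inner carbons, C3 and C4, are bonded to each other. C3 is the hydrate carbon of a ketone: it carries a methyl group and two hydroxy groups, and O8 is the oxygen of one of those hydroxy groups. C4 is a stereocentre with a hydrogen, a methyl group and a methoxy group, and O6 is the oxygen of that methoxy group. O8 leaves C3 with its hydrogen and ends up on C4, while O6 leaves C4 with its methyl group and ends up on C3. At the saddle point C3, C4, O6 and O8 form a ring of four atoms. In the product, C3 is a new stereocentre and a hemiketal carbon, bearing a methoxy group, a hydroxy group and a methyl group, and C4 now bears the hydroxy group of O8 beside its hydrogen and methyl group.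

Counted from the minimum at the reactant end of the path: electronic energies, gas phase, geometries from B3LYP-D3(BJ)/def2-SVP throughout. -0.5 kcal/mol: by so much this step's barrier moves from B3LYP/def2-SVP, 82.0 kcal/mol, to B3LYP-D3(BJ)/def2-SVP, 81.5 kcal/mol. That move has a median of -0.3 kcal/mol in its class (127 steps computed alike) and runs from -0.6 kcal/mol to 0.0 kcal/mol in eight of ten: this step lies inside that span. A small median move, -0.3 kcal/mol: the allowance is what to mind; what carries over to a next step computed alike is the barrier at B3LYP/def2-SVP plus the class's median, with an allowance of 0.3 kcal/mol, as an estimate of the barrier at B3LYP-D3(BJ)/def2-SVP: eight of ten or more of the counted steps lay inside. Left as it stands, this step's 82.0 kcal/mol at B3LYP/def2-SVP lies 0.5 kcal/mol from its barrier at B3LYP-D3(BJ)/def2-SVP; the sum with the median, 81.7 kcal/mol, is 0.2 kcal/mol off, within the allowance. The 127 steps counted include this step.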